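Neighbours of the moving bond first, starting from `C1CN(c2cc[c:5]([Cl:9])[c:7](-[n:3]3[c:4]4[cH:2]ccnc4[nH][c:1]3=[O:6])[n:8]2)CCNC1`, molecule A. Of the four atoms beside the axis of molecule A, C5 bears a chlorine, N8 is bare, C4 belongs to a fused ring and C1 bears a carbonyl oxygen. Next comes `[cH:13]1ccnc2[c:10]1[n:12]([c:15]([nH]2)=[O:17])-[c:11]1[n:14]c(cc[c:18]1[F:16])N1C[C@H]([C@@H](O)C2CC2)CCC1`, molecule B. Next to the axis of molecule B, C15 bears a carbonyl oxygen, C10 belongs to a fused ring, N14 is bare and C18 bears a fluorine. The cast is the same on both: each axis joins a ring nitrogen of a fused cyclic urea to a pyridine carbon, and the halogen is the one swap at the axis. Each shows the passage of two joined aromatic rings through one plane. Out on the carbon next to the bare pyridine nitrogen, A carries a diazepane ring and B a piperidine with a side chain holding a hydroxyl group and a cyclopropyl ring. Both energies and geometries were obtained with OrbMol v2, which is a neural network potential. Bringing the rings into one plane sends each neighbour past one on the other ring, which gives two edges to watch in each molecule. Geometry of A first. The angle between the two ring planes of molecule A is about 55° in the first minimum, 3° at the saddle point and about 55° in the second minimum. At the saddle point C4 of molecule A faces N8 and C1 faces C5. At the transition state the torsion angle C4-N3-C7-C5 of molecule A comes to 179°. H2 sits on the ring carbon bonded to C4, and it points at the pyridine side. On the edge where C4 of molecule A faces N8, the closest contact at the transition state is H2···N8 at 2.29 Å. On the other edge, the carbonyl oxygen meets the halogen. Where C1 of molecule A passes C5, O6···Cl9 closes to 2.74 Å in the transition structure. Now the atoms at the axis itself. In the first minimum the angle N3-C7-C5 of molecule A is 121°, at the transition state 129°, in the second minimum 121°. In the first minimum N3-C7 of molecule A is 1.41 Å, at the saddle point 1.43 Å, in the second minimum 1.41 Å. The measure is gas-phase electronic energy, from the first minimum. The path takes a climb of 14.2 kcal/mol to the saddle point for molecule A. A single starting conformer stands behind each barrier. The end of molecule A lies at 0.2 kcal/mol against the start, which counts as level. The potential was trained to match ωB97M-V in def2-TZVPD. Same walk through B, with the same two edges. The twist of one ring against the other of molecule B goes from about 50° in the first minimum to 1° in the transition state and to about 50° in the second minimum. At the transition state C10 of molecule B faces N14 and C15 faces C18. The torsion C10-N12-C11-C18 of molecule B measures 178° in the transition state. Here H13 sits on the ring carbon bonded to C10. On the edge where C10 of molecule B faces N14, the closest contact at the saddle point is H13···N14 at 2.29 Å. Where C15 of molecule B passes C18, the nearest approach is O17···F16 at 2.48 Å. N12-C11 of molecule B moves from 1.41 Å through 1.42 Å at the transition state to 1.41 Å. The angle N12-C11-N14 of molecule B reads 113° at the saddle, against 116° in the first minimum and 116° in the second minimum. The energy profile gives an 8.6 kcal/mol barrier for molecule B. The end of molecule B lies at 0.3 kcal/mol against the start, which counts as level. Each molecule has one located saddle point here, and more may exist. Now set the pair side by side at the top of the climb. From molecule B to molecule A the barrier goes up by 5.6 kcal/mol. Last, a look back at the far rings in the drawings. These molecules differ in more than the groups next to the axis.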